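`C[C:2]1([OH:8])CC[C:4](=[O:3])[C:1]1(C)C`

A hydroxyl group and a methyl group sit on C2, a ketone oxygen sits on C4, and two methyl groups sit on C1, the carbon bonded to both C2 and C4, in `C[C:2]1([OH:8])CC[C:4](=[O:3])[C:1]1(C)C>>C[C:2](CC[C:4]([OH:3])=[C:1](C)C)=[O:8]`. The bonds that change in this step: a hydrogen-oxygen bond forms, a carbon-carbon bond breaks, a hydrogen-oxygen bond breaks, a carbon-carbon single bond becomes a double bond, a carbon-oxygen single bond becomes a double bond and a carbon-oxygen double bond becomes a single bond; the members of its class, steps that start from one molecule, drawn from two public data sets and recomputed here, share this pattern. In the steps of one class the same bonds change and the same ones share an atom; the members have at most 10 non-hydrogen atoms. The reactant `C[C:2]1([OH:8])CC[C:4](=[O:3])[C:1]1(C)C` is a cyclopentanone: its five-membered carbocycle consists of C1, C2, C4 and two methylene groups, which link C2 to C4. It is also a beta-hydroxy ketone, with the hydroxyl oxygen O8 on C2 and the carbonyl oxygen O3 on C4. C1 and C2 are both quaternary carbons, and the one hydrogen on oxygen is H8, bound to O8. The chain from O8 to O3 runs through C2, C1 and C4. In this step H8 passes from O8 to O3: O8-H8 breaks and O3-H8 forms. C2-C1 breaks, and this opens the carbocycle. C2-O8 rises to a double bond, C1-C4 rises to a double bond, and C4-O3 drops to a single bond. At the saddle point, the reacting atoms H8, O8, C2, C1, C4 and O3 form a ring of six atoms. The product `C[C:2](=[O:8])CC[C:4]([OH:3])=[C:1](C)C` is an open-chain methyl ketone that carries an enol at its far end: C2 now bears a carbonyl oxygen, C4 bears the new hydroxyl group of O3 and the former H8, and C1, with its two methyl groups, is the other end of the new carbon-carbon double bond. On geometries from B3LYP-D3(BJ)/def2-SVP throughout: electronic energies in the gas phase, with barriers from the minimum at the reactant end of the path. This step's barrier is 36.3 kcal/mol at B3LYP-D3(BJ)/def2-SVP and 44.9 kcal/mol at ωB97M-V/def2-TZVP: it moves by +8.6 kcal/mol. Its class, 36 steps computed alike, has a median of +6.0 kcal/mol for that change, with eight of ten from +4.0 kcal/mol to +7.6 kcal/mol: this step lies over the upper end of that span. Take the barrier at B3LYP-D3(BJ)/def2-SVP of a next step computed alike and add the median of its class; the barrier at ωB97M-V/def2-TZVP should lie within 2.0 kcal/mol of that: of the steps counted, eight of ten or more bear that out. This step's own barriers, 36.3 kcal/mol at B3LYP-D3(BJ)/def2-SVP and 44.9 kcal/mol at ωB97M-V/def2-TZVP, differ by 8.6 kcal/mol; once the median is added the distance is 2.6 kcal/mol (the sum: 42.3 kcal/mol): outside the allowance. This step belongs to the 36 steps counted.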